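What could the forecaster see? Only the drawn structures, the list of bonds that change, the method and the medium. It saw no energy, no length, no bond order. I start from the same place.

The reaction is `[Br-:4].C[CH:5](C)[CH2:6][Br:9]>>[BrH:4].C[C:5](C)=[CH2:6].[Br-:9]`. I read it off the drawing. A bromide ion meets an alkyl bromide. C5 carries two methyl groups and H5. C6 is a methylene group that carries Br9. The new bond Br4-H5 forms. H5-C5 breaks. C6-Br9 breaks. C5 and C6 end up joined by a double bond in the alkene. The names come next: partner A is `[Br-]`, which bears Br4, and partner B is `C[CH:5](C)[CH2:6][Br:9]`, which bears H5, C5, C6 and Br9. The transition state has the anti shape.

Now the forecaster's line of thought. The forecaster reasoned that bromide is a poor base and that pulling off the proton should be the difficult part. The forecaster judged the departing bromide to be an excellent leaving group. From that imbalance it expected a saddle point with the carbon-bromine bond already stretched, and it expected the proton to have travelled a long way toward the base. The forecaster argued that a weak base should need considerable proton transfer, so the bromine-hydrogen distance should lie only moderately beyond a full bond. The forecaster thought that the free bromide would be well solvated in the medium, so bringing it up to the substrate should cost energy. With a weak base on top of that, it expected a high barrier from the separated species. The forecaster reasoned that both reacting bonds would be advanced and that the alkene side would offer only a small advantage, so it expected a late transition state.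

I turn to the geometry. I take the proton and its base. At its far end the path has Br4-H5 at 1.48 Å at the product end of the path. The optimised saddle point has Br4-H5 at 1.98 Å at the transition state. The forecast of 1.75 Å for Br4-H5 came out 0.23 Å too short.

The proton's old bond comes next. I find H5-C5 at 1.11 Å at the reactant end of the path and H5-C5 at 1.34 Å at the transition state.

Then the leaving group. The calculation starts from C6-Br9 at 2.01 Å at the reactant end of the path, and the saddle point shows C6-Br9 at 2.93 Å at the transition state. On this bond, the forecast of 2.45 Å for C6-Br9 came out 0.48 Å too short.

How far has each bond come? I need a yardstick: bond orders are Wiberg bond orders in the IAO basis and charges are IAO charges, at B3LYP-D3(BJ)/ma-def2-SVP (with p functions on hydrogen). By that yardstick Br4-H5 has made 30% of its change in bond order at the transition state. Next, H5-C5 has made 54% of its change in bond order. For the leaving group, C6-Br9 has made 84% of its change in bond order. I also note that on average the three forming and breaking bonds stand at 56% of their change in bond order. As to where the saddle point lies, the blind forecast that the transition state would be late does not hold: the saddle point is central.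

What does the charge do? The base begins as Br4 with a charge of -0.98 e at the reactant end of the path and reaches the saddle point as Br4 with a charge of -0.75 e at the transition state. The leaving group begins as Br9 with a charge of -0.17 e at the reactant end of the path and stands as Br9 with a charge of -0.87 e at the transition state.

Now the energy. I fix the convention: the level is ωB97M-V/def2-TZVP//B3LYP-D3(BJ)/ma-def2-SVP (with p functions on hydrogen) in a conductor-like polarizable continuum model of acetonitrile and the energies are given in electronic energy with zero-point energy, unless something else is named; a barrier is counted from the separated molecules; the geometries were optimised in that medium too. I ask where the cost sits. In the computed split, the 0.0 kcal/mol of electronic energy to distort partner A, the 32.9 kcal/mol of electronic energy to distort partner B and the electronic interaction energy of -11.3 kcal/mol between them add up to the barrier of 21.6 kcal/mol in electronic energy above the separated molecules at B3LYP-D3(BJ)/ma-def2-SVP (with p functions on hydrogen) in a conductor-like polarizable continuum model of acetonitrile.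

How high is the barrier at the better levels? I commit to the single-point series: with the saddle point and the minima on both sides kept as optimised at B3LYP-D3(BJ)/ma-def2-SVP (with p functions on hydrogen), the barrier in electronic energy with zero-point energy above the separated molecules in a conductor-like polarizable continuum model of acetonitrile comes to 17.0 kcal/mol at B3LYP-D3(BJ)/ma-def2-SVP (with p functions on hydrogen), 17.6 kcal/mol at B3LYP-D3(BJ)/def2-TZVP, 21.2 kcal/mol at M06-2X/def2-TZVP, 21.6 kcal/mol at ωB97X-D/def2-TZVP and 21.6 kcal/mol at ωB97M-V/def2-TZVP. For the whole step the calculation gives a 12.9 kcal/mol reaction energy in electronic energy with zero-point energy between the separate, relaxed molecules of the two sides at ωB97M-V/def2-TZVP//B3LYP-D3(BJ)/ma-def2-SVP (with p functions on hydrogen) in a conductor-like polarizable continuum model of acetonitrile. At this level and by this measure the step is uphill, so the guess of a small advantage for the alkene side does not hold. The number to judge is a barrier of 21.6 kcal/mol in electronic energy with zero-point energy above the separated molecules at ωB97M-V/def2-TZVP//B3LYP-D3(BJ)/ma-def2-SVP (with p functions on hydrogen) in a conductor-like polarizable continuum model of acetonitrile. The blind forecast of 27.0 kcal/mol for the barrier in electronic energy with zero-point energy above the separated molecules at ωB97M-V/def2-TZVP//B3LYP-D3(BJ)/ma-def2-SVP (with p functions on hydrogen) in a conductor-like polarizable continuum model of acetonitrile came out 5.4 kcal/mol too high.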